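Start with what sits at the reacting atoms in `C/[N+:4]([CH2-:6])=[CH:8]\[C:2](C)=O.C[C:5]#[CH:1]>>C[N:4]1[CH2:6][C:5](C)=[CH:1][C@@H:8]1[C:2](C)=O`. The step drawn here, read from left to right, is a 1,3-dipolar cycloaddition of an azomethine ylide to an alkyne. The ylide is a chain of three atoms: C6, N4 and C8. C6 is a methylene end with a formal negative charge, and N4 carries a methyl group and the formal positive charge. C8 carries one hydrogen and an acetyl group, attached through its carbonyl carbon C2, and has a double bond to N4. The alkyne is propyne, with its triple bond between C1 and C5. C1 is the terminal carbon and carries one hydrogen, while C5 carries a methyl group. Two bonds form, C8-C1 and C6-C5, so the acetyl-bearing end of the ylide joins the hydrogen-bearing end of the alkyne. The product is a five-membered ring of N4 and four carbons, with no formal charges. C1-C5, a triple bond in the alkyne, is a double bond in this ring, and the ylide's carbon-nitrogen double bond is gone. C8 is now a stereocentre. On geometries from B3LYP-D3(BJ)/def2-SVP throughout: electronic energies in the gas phase, with barriers from the separated molecules. +2.5 kcal/mol: by so much this step's barrier moves from B3LYP-D3(BJ)/def2-SVP, 4.2 kcal/mol, to B3LYP-D3(BJ)/def2-TZVP, 6.7 kcal/mol. That move has a median of +2.6 kcal/mol in its class (49 steps computed alike) and runs from +2.1 kcal/mol to +3.0 kcal/mol in eight of ten: this step lies inside that span. The rule to carry over to a next step of this class computed alike: barrier at B3LYP-D3(BJ)/def2-SVP plus the class's median gives the barrier at B3LYP-D3(BJ)/def2-TZVP, within 0.5 kcal/mol for eight of ten or more of the steps counted. Taken as it is, this step's barrier at B3LYP-D3(BJ)/def2-SVP misses the one at B3LYP-D3(BJ)/def2-TZVP by 2.5 kcal/mol; once the median is added the distance is 0.1 kcal/mol (the sum: 6.8 kcal/mol): within the allowance. This step is itself among the 49 steps counted.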